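In `C[C:9](=[CH2:3])[CH2:2][S@:7](C)=[N:5]C(=O)c1ccccc1Cl>>C[C:9]([CH2:3][N:5](C(=O)c1ccccc1Cl)[S:7]C)=[CH2:2]`, the bonds to be made and broken are C3-N5, which forms, and C2-S7, which breaks. The step drawn here, read from left to right, is a [2,3] rearrangement of an allyl sulfilimine to an N-allyl sulfenamide. The reactant `C[C:9](=[CH2:3])[CH2:2][S@:7](C)=[N:5]C(=O)c1ccccc1Cl` has its sulfur, S7, carrying three groups: a methyl group, the methylene carbon C2, and N5, which is drawn doubly bonded to it. The drawing specifies the configuration at S7. C2 is joined to C9, and C9 carries a methyl group and a double bond to C3, a terminal methylene. C3 stands two bonds away from C2, at the other end of the allyl unit. N5 carries one further group, a benzoyl group joined through its carbonyl carbon, and the benzene ring of that group has a chlorine on the carbon next to the one bearing the carbonyl. In the reactant, C3 and N5 have no bond between them. Along the allyl unit, C3-C9 drops to a single bond and C9-C2 rises to a double bond. The product `C[C:9]([CH2:3][N:5](C(=O)c1ccccc1Cl)[S:7]C)=[CH2:2]` has N5 bearing three groups: C3, S7 and the benzoyl group, with a single bond to sulfur. S7 now bears two groups, N5 and its methyl, and the stereo mark on it is gone. C2 has become the terminal methylene of the alkene, and C3 the methylene carbon attached to nitrogen. Electronic energies in the gas phase, barriers from the reactant at its lowest located minimum; both levels on geometries from B3LYP-D3(BJ)/def2-SVP. This step's barrier reads 12.4 kcal/mol at B3LYP-D3(BJ)/def2-SVP and 24.6 kcal/mol at ωB97M-V/def2-TZVP, a move by +12.2 kcal/mol. The moves of 70 steps computed alike in its class have the median +10.6 kcal/mol; between +9.0 kcal/mol and +12.0 kcal/mol fall eight of ten moves: this step lies over the upper end of that span. Take what B3LYP-D3(BJ)/def2-SVP gives for the barrier of a next step computed alike, add the class's median, and the result estimates the ωB97M-V/def2-TZVP barrier within an allowance of 1.6 kcal/mol: in the class itself that held for eight of ten or more of the steps. Before anything is added, this step's two barriers stand 12.2 kcal/mol apart; the sum with the median is 23.0 kcal/mol, 1.6 kcal/mol the distance left: within the allowance; the allowance is the greater distance from the median to an end of the span, so a step past the end nearer the median may still lie within it. This step is one of the 70 steps counted.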